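One molecule, `[O-:7][N+:3]#[C:2]c1cccs1`, has a thiophene ring on C2. C2 is triple-bonded to N3, and N3 carries O7, with a formal plus charge on N3 and a formal minus charge on O7. The other molecule, `C/[CH:8]=[CH:5]/C=O`, has a methyl group on C8 and an aldehyde group on C5, and a double bond joins C8 and C5. With labels on the reacting atoms, the step reads `c1csc([C:2]#[N+:3][O-:7])c1.C/[CH:8]=[CH:5]/C=O>>C[C@H:8]1[C:2](c2cccs2)=[N:3][O:7][C@@H:5]1C=O`. C2-C8 and O7-C5 are the new bonds, and a ring closes through C2, N3, O7, C5 and C8. The thiophene ring stays on C2, the methyl group on C8 and the aldehyde group on C5. C2-N3 is triple on the left and double on the right, and C8-C5 is double on the left and single on the right. The step drawn here, read from left to right, is a 1,3-dipolar cycloaddition of a nitrile oxide to an alkene.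

The saddle point and the minima on both sides were optimised at B3LYP-D3(BJ)/def2-SVP. At the saddle point the reacting atoms form a ring of five atoms, and the structure is s-cis: the carbonyl group on C5 has its oxygen on the same side of its bond to C5 as the double bond C8-C5. Every other level here is a single point on those geometries. Anyone who makes molecules and reads a barrier in a paper has two questions about this one step. What does a change of level do to the barrier? And how high is the barrier at each level?

The setting, unless another is named: electronic energy, B3LYP-D3(BJ)/def2-SVP, the gas phase, with a barrier measured from the separated molecules. Take the two other levels one basis set at a time. In electronic energy in the gas phase, the change from B3LYP-D3(BJ)/def2-SVP to B3LYP-D3(BJ)/6-31G(d)//B3LYP-D3(BJ)/def2-SVP lowers the barrier, counted from the separated molecules, by 1.6 kcal/mol. The second single point is the remaining case: in electronic energy in the gas phase, the change from B3LYP-D3(BJ)/def2-SVP to B3LYP-D3(BJ)/def2-TZVP//B3LYP-D3(BJ)/def2-SVP raises the barrier, counted from the separated molecules, by 3.3 kcal/mol.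

That leaves the barriers themselves. The barrier in electronic energy above the separated molecules in the gas phase, always with the saddle point and the minima on both sides as optimised at B3LYP-D3(BJ)/def2-SVP, comes to 8.1 kcal/mol at B3LYP-D3(BJ)/def2-SVP, 6.5 kcal/mol at B3LYP-D3(BJ)/6-31G(d) and 11.4 kcal/mol at B3LYP-D3(BJ)/def2-TZVP.

The same three levels also give an energy for the whole step, from the two starting molecules to the ring product. What is the gap between the two sides? The calculation arrives at a reaction energy that comes to -37.6 kcal/mol between the separate, relaxed molecules of the two sides, in electronic energy at B3LYP-D3(BJ)/def2-SVP in the gas phase. Next stands a reaction energy that comes to -41.5 kcal/mol between the separate, relaxed molecules of the two sides, in electronic energy at B3LYP-D3(BJ)/6-31G(d)//B3LYP-D3(BJ)/def2-SVP in the gas phase. The third figure is a reaction energy that comes to -33.2 kcal/mol between the separate, relaxed molecules of the two sides, in electronic energy at B3LYP-D3(BJ)/def2-TZVP//B3LYP-D3(BJ)/def2-SVP in the gas phase. Outside that comparison, for steps of this kind the more reliable ωB97M-V/def2-TZVP puts the reaction energy about 12 kcal/mol lower than B3LYP-D3(BJ)/def2-TZVP does, which would make it about -45 kcal/mol for this step. ωB97M-V/def2-TZVP also gives this step a barrier of 12.6 kcal/mol, though it may overshoot there.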